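`[CoH:5]<-1(<-[P:1](c2ccccc2)(c2ccccc2)c2ccccc2)(<-[C-:4]#[O+])(<-[C-]#[O+])<-[CH2:3]=[CH:2]1CNc1nc(N2NC(C)=C[C@@H]2C)nc(n1)C`

Both sides of this step carry the same tail: a triazine ring with a methyl group and a dihydropyrazole ring, hung on C2 through a methylene and an amine. The dihydropyrazole keeps its stereocentre and its own ring alkene throughout. Here is the step: `[CoH:5]<-1(<-[P:1](c2ccccc2)(c2ccccc2)c2ccccc2)(<-[C-:4]#[O+])(<-[C-]#[O+])<-[CH2:3]=[CH:2]1CNc1nc(N2NC(C)=C[C@@H]2C)nc(n1)C>>[Co:5](<-[C-:4]#[O+])([CH2:3][CH2:2]CNc1nc(nc(C)n1)N1NC(C)=C[C@@H]1C)(<-[P:1](c1ccccc1)(c1ccccc1)c1ccccc1)<-[C-]#[O+]`

What happens here is a hydride shift from cobalt to the inner carbon of a bound alkene. Reading the left side first: at the start Co5 bears triphenylphosphine and two carbon monoxide ligands, along with H5 and the alkene C2-C3, held side-on. On the right side, C3 sits on Co5 as an alkyl carbon. C2-H5 forms, and Co5-H5 and Co5-C2 pass into an agostic contact. Both energies and geometries were obtained with the neural network potential OrbMol v2; OrbMol v2 approximates ωB97M-V/def2-TZVPD, and a small network trained at this level on similar steps corrected geometries and energies alike.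

The drawing leaves a few things open. Does the alkene start out ready for the hydride? At the start the alkene is already lined up with the bond from Co5 to H5. Where does the phosphine stand relative to the moving hydrogen? At the start P1 stands beside H5 on Co5, and at the end it still stands beside H5. Does the right side lose all contact between cobalt and H5? The drawing omits it, but at the end H5 and C2 are still held by Co5, an agostic contact. Which spin state applies? All three points were calculated as singlets. What about other ligand arrangements on cobalt? One arrangement of the ligands was computed.

Now the shape at the three points, starting with the moving hydrogen. Co5-H5 is 1.46 Å in the first minimum, 1.49 Å at the saddle and 1.71 Å in the second minimum. C2-H5 is 1.64 Å in the transition structure and 1.18 Å in the second minimum. The angle C3-Co5-H5 measures 88° at the saddle. Next, the carbons of the former alkene. In the first minimum C2-C3 is 1.37 Å, at the transition state 1.40 Å, in the second minimum 1.49 Å. Co5-C2 reads 2.12 Å at the saddle, against 2.19 Å in the first minimum and 2.20 Å in the second minimum. At the saddle point Co5-C3 is 2.06 Å, in the second minimum 1.96 Å. Last, the ligands that stay on the metal. Co5-P1 is 2.19 Å in the first minimum, 2.22 Å in the transition state and 2.26 Å in the second minimum. Co5-C4 reads 1.77 Å in the transition state, against 1.78 Å in the first minimum and 1.74 Å in the second minimum.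

On to the energies. The measure is gas-phase electronic energy, from the starting form. The forward step takes a climb of 1.5 kcal/mol to the saddle point. The path was traced from a single initial conformer. The step ends 5.6 kcal/mol below its start, and the second minimum faces a barrier that comes to 7.1 kcal/mol for the way back. One barrier of the step, forward or back, lies near the error of the method. The electronic energies hold no zero-point energy, while a hydrogen moves in this step. What about the rest of the molecule, such as the ring alkene in the dihydropyrazole? No other reactive group of the molecule was tested. And the neighbours of this step? The earlier and later steps of the cycle were not calculated. The drawing fixed which carbon ends on cobalt, and the calculation did not choose it.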